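A: The forecaster's first thought on seeing `Cc1ccc([C:4]2=[CH:3][CH:1]=[CH:5][C@@:2]2(C)[CH:6]=O)cc1>>Cc1ccc([C@:4]2([CH:6]=O)[CH:3]=[CH:1][CH:5]=[C:2]2C)cc1` was that the formyl group should be a good migrating group.

B: Before the reasons, read me the drawing. What sits where?

A: The ring has five carbon atoms. C2 is saturated and bears a methyl group and the formyl carbon C6. C4 is a ring carbon in a double bond and bears the tolyl group. On the right-hand side C6 sits on C4, next to the tolyl group, and C2 keeps its methyl group on a double bond.

B: Which bonds change as drawn?

A: C6-C2 breaks and C6-C4 forms. C4-C3 and C1-C5 each drop to a single bond, while C3-C1 and C2-C5 each rise to a double bond. The step drawn here, read from left to right, is a [1,5]-sigmatropic shift of an acyl group around a cyclopentadiene ring.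

B: What reason was given for the formyl group?

A: The forecaster reasoned that the carbonyl carbon could use its empty orbital on the diene terminus while the old bond stretched. It thought that a methyl group would have no such help.

B: How high did that put the climb?

A: The forecaster expected a barrier under that of a methyl group moving the same way. The barrier should also stand above that of a moving hydrogen.

B: And the geometry at the top of the climb?

A: The forecaster pictured the migrating carbon roughly equidistant from C2 and C4. It judged the transition state to be central.

B: Exactly equidistant, or did the substituents enter the reasoning?

A: They entered it. The tolyl group should lose its conjugation with the diene once C4 became saturated. The methyl group on its new double bond should give back less than that. The forecaster inferred that C6-C2 would be stretched less than C6-C4 would be long, but that inference is mistaken, since by Hammond's postulate an uphill step should shift the transition state towards the product, not the reactant.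

B: Good, that is the whole forecast. What do the energies and bond orders in the calculation refer to?

A: Unless something else is named, an energy here is an electronic energy at ωB97M-V/def2-TZVP on geometries from B3LYP-D3(BJ)/def2-SVP in the gas phase, and a barrier is counted from the minimum at the reactant end of the path. Bond orders are Wiberg bond orders in the IAO basis and charges are IAO charges, at B3LYP-D3(BJ)/def2-SVP. The path has a single stage.

B: How high is the climb?

A: The calculation gives a barrier of 14.3 kcal/mol in electronic energy above the minimum at the reactant end of the path at ωB97M-V/def2-TZVP//B3LYP-D3(BJ)/def2-SVP in the gas phase. The blind forecast of 22.0 kcal/mol for the barrier in electronic energy above the minimum at the reactant end of the path at ωB97M-V/def2-TZVP//B3LYP-D3(BJ)/def2-SVP in the gas phase came out 7.7 kcal/mol too high.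

B: And the two ends of the path?

A: The step comes with a reaction energy of 1.8 kcal/mol in electronic energy between the minima at the two ends of the path at ωB97M-V/def2-TZVP//B3LYP-D3(BJ)/def2-SVP in the gas phase.

B: Now the distances. Where does the old bond start?

A: The old bond sets out from a C6-C2 distance of 1.55 Å at the reactant end of the path. The optimised structure at the top has a C6-C2 distance of 1.91 Å at the transition state. The forecast of 2.10 Å for C6-C2 came out 0.19 Å too long.

B: And the new bond?

A: Its final value is a C6-C4 distance of 1.55 Å at the product end of the path, and the same optimised structure has a C6-C4 distance of 1.89 Å at the transition state. The forecast of 2.22 Å for C6-C4 came out 0.33 Å too long. C6-C4 at the transition state, 1.89 Å, and C6-C2, 1.91 Å, are about the same.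

B: What do the bond orders say about the two bonds at the migrating carbon?

A: The computed structure carries a C6-C4 bond order of 0.43 at the transition state beside a C6-C2 bond order of 0.40. C6-C4 has made 46% of its change in bond order, and C6-C2 has made 59% of its change in bond order.

B: What about the ring bonds?

A: On the side of the new double bonds stand a C2-C5 bond order of 1.31 and a C3-C1 bond order of 1.46. On the side of the old double bonds stand a C4-C3 bond order of 1.26 and a C1-C5 bond order of 1.42.

B: Where does that leave the transition state as a whole?

A: On average the two forming and breaking bonds stand at 52% of their change in bond order. The blind forecast that the transition state would be central holds: this is a central transition state.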